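`F[B-:6](F)([CH2:8][CH:5]=[CH2:1])[N+:2](Cc1ccc(Cl)cc1)=[CH2:7]`

The bond to be made is C1-C7 and the bond to be broken is C8-B6, in the reaction `F[B-:6](F)([CH2:8][CH:5]=[CH2:1])[N+:2](Cc1ccc(Cl)cc1)=[CH2:7]>>F[B:6](F)[N:2](Cc1ccc(Cl)cc1)[CH2:7][CH2:1][CH:5]=[CH2:8]`.

As drawn, from left to right, this step is a transfer of the allyl group from boron to the imine carbon within the adduct of an allylborane with an imine, over a ring of six, giving an aminoborane.

What does the reactant hold at boron? B6 carries a formal negative charge and bears two fluorines, N2 and the allyl chain, which it holds through C8. That chain consists of the methylene carbon C8, the carbon C5 with its one hydrogen, and the terminal methylene carbon C1, doubly bonded to C5.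

What does it hold at nitrogen? N2 carries a formal positive charge. It bears B6, a benzyl group with chlorine para on its ring, and the methylene carbon C7 through a double bond.

Which atoms take part in the ring? At the saddle point, C1, C5, C8, B6, N2 and C7 are the ring of six reacting atoms, and its shape is a boat.

What changes in the carbon chain? C1-C7 forms between the two methylene ends, C1 of the chain and C7 of the nitrogen side, and C8-B6 breaks. C1-C5 drops to a single bond, and C5-C8 rises to a double bond. On the nitrogen side, N2-C7 drops to a single bond.

What is new in the product? A chain of four carbons now stands on N2, attached through C7 and ending in the terminal methylene C8. B6 bears three substituents and no formal charge, and N2 also has no formal charge.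

Harmonic frequencies, geometries and energies all come from B3LYP-D3(BJ)/def2-SVP; an ideal gas, 1 atm, 298.15 K; both barriers are heights above the reactant at its lowest located minimum; throughout this class one molecule passes through the saddle point. To reach a free energy of activation the electronic barrier is corrected for zero-point energy, for thermal enthalpy and, through minus the temperature times its change, for entropy. The electronic barrier of this step, 12.0 kcal/mol, becomes 14.5 kcal/mol in free energy: the correction amounts to +2.5 kcal/mol. In the 192 steps counted for this class the median correction is +1.6 kcal/mol, four in five from +1.0 kcal/mol to +2.4 kcal/mol; this step's correction lies over that range. With 1.6 kcal/mol added, the electronic barrier met the barrier in free energy within 0.8 kcal/mol in at least four of five counted steps; the same serves for a further step of the class. Applied here the rule yields 13.6 kcal/mol, the calculation 14.5 kcal/mol; that leaves 0.9 kcal/mol, which is outside the margin.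

How often such an estimate holds was counted on some computed cases of the class; for further cases it may hold less often.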